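The reaction `F/[CH:7]=[CH:8]/[CH:1]=[CH2:3].FC(F)[CH:6]=[O:2]>>FC(F)[C@H:6]1[C@H:7](F)[CH:8]=[CH:1][CH2:3][O:2]1` joins the diene `[CH2:3]=[CH:1]/[CH:8]=[CH:7]/F` to the aldehyde `[O:2]=[CH:6]C(F)F`. C7, which bears the fluorine, bonds to the carbonyl carbon C6, and the methylene end C3 bonds to the carbonyl oxygen O2, closing a six-membered ring. In the drawn product, C8-C1 rises to a double bond, while C7-C8, C1-C3 and C6-O2 each drop to a single bond. The second member of the pair keeps the same diene and carries a 3-cyanophenyl group on C6 in place of the difluoromethyl group, as in the aldehyde `N#Cc1cccc(C=O)c1`. The group that varies thus sits directly on an atom that gains a bond, and the fluorine sits on the atom at the far end of that new bond.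

The forecaster reasoned that the difluoromethyl group would pull density from the carbonyl and make C6 a much better electrophile. The cyano group should act from a meta position through the ring and should have a diluted effect at C6. The forecaster argued that conjugation of the ring with the carbonyl would be lost on the way to a tetrahedral C6 and that this loss would raise the barrier. The forecaster expected the lower barrier for the difluoromethyl member and guessed a gap of its own between the two.

Unless the sentence names something else, read every energy as electronic energy at ωB97M-V/def2-TZVP on geometries from B3LYP-D3(BJ)/def2-SVP in the gas phase and every barrier as measured from the separated molecules. The members are compared by their exo transition states, and the endo ones are left out. Concerning the ordering of the two barriers, the blind forecast that the difluoromethyl member would have the lower barrier holds: the barrier in electronic energy above the separated molecules at ωB97M-V/def2-TZVP//B3LYP-D3(BJ)/def2-SVP in the gas phase for the 3-cyanophenyl member, 26.7 kcal/mol, is higher than that for the difluoromethyl member, 22.7 kcal/mol. The blind forecast of 3.0 kcal/mol for the gap by which the difluoromethyl member would lie below the other, both barriers taken in electronic energy above the separated molecules at ωB97M-V/def2-TZVP//B3LYP-D3(BJ)/def2-SVP in the gas phase, came out 1.0 kcal/mol too small, which counts as a hit. In the calculation, the barrier in electronic energy above the separated molecules at ωB97M-V/def2-TZVP//B3LYP-D3(BJ)/def2-SVP in the gas phase of the difluoromethyl member lies 4.0 kcal/mol below that of the 3-cyanophenyl member.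

The two transition states come next. By bond order is meant the Wiberg bond order in the IAO basis, by charge the IAO charge, at B3LYP-D3(BJ)/def2-SVP. The varied group stands on C6. The bond to ask about next is C7-C6. In the optimised structures, C7-C6 at the transition state of the difluoromethyl member, 2.10 Å, is shorter than that bond at the transition state of the 3-cyanophenyl member, 2.14 Å. The other new bond is C3-O2, and here C3-O2 at the transition state of the difluoromethyl member, 2.04 Å, is longer than that bond at the transition state of the 3-cyanophenyl member, 1.93 Å. At the transition state of the 3-cyanophenyl member, C3-O2 and C7-C6 are about equally far along. As for the position along the path, the transition state of the difluoromethyl member is early, and the transition state of the 3-cyanophenyl member is central. The atom that carries the varied group also has a charge to compare: the charge on C6 at the transition state of the difluoromethyl member, 0.10 e, is more negative than that at the transition state of the 3-cyanophenyl member, 0.13 e. Elsewhere in the reacting ring, the two members are about the same in the charge on C7, the charge on C3 and the charge on O2, all at the transition state.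

The step ends at the ring `FC(F)[C@@H]1OCC=C[C@H]1F` for one member and `N#Cc1cccc([C@@H]2OCC=C[C@H]2F)c1` for the other, and the reaction energy in electronic energy between the separate, relaxed molecules of the two sides at ωB97M-V/def2-TZVP//B3LYP-D3(BJ)/def2-SVP in the gas phase for the difluoromethyl member, -32.1 kcal/mol, is lower than that for the 3-cyanophenyl member, -26.0 kcal/mol. For comparison, the barrier in electronic energy above the separated molecules at B3LYP-D3(BJ)/def2-SVP in the gas phase for the difluoromethyl member, 15.2 kcal/mol, is lower than that for the 3-cyanophenyl member, 20.4 kcal/mol.

Does the C3-O2 distance at the transition state go along with the barrier here?

In this pair the lower barrier in electronic energy above the separated molecules at ωB97M-V/def2-TZVP//B3LYP-D3(BJ)/def2-SVP in the gas phase goes with the longer C3-O2 distance at the transition state.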